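Question: which bonds change, and between which labelled atoms, in `CO[C:5](C)=[C:2]=O.COC(C[CH:3]=[O:1])OC>>COC(C[C@@H:3]1[C@@:5](C)(OC)[C:2](=O)[O:1]1)OC`, and how high is the barrier of this step?

The ketene `CO[C:5](C)=[C:2]=O` has a methoxy group and a methyl group on C5, and C5 is doubly bonded to C2, which carries a second double bond to its own oxygen. The aldehyde `COC(C[CH:3]=[O:1])OC` has one hydrogen on C3 and a double bond from C3 to O1, and next to C3 stands a methylene group that leads to a carbon bearing two methoxy groups, a dimethyl acetal. As drawn, from left to right, this step is a [2+2] cycloaddition of a ketene with a carbonyl compound to a beta-lactone.

Two bonds form, both between the two molecules. C5-C3 is a new carbon-carbon bond, and it joins the substituted end of the ketene to the aldehyde carbon. C2-O1 is a new carbon-oxygen bond, and it joins the carbonyl carbon of the ketene to the aldehyde oxygen. C5-C2 drops to a single bond. C3-O1 drops to a single bond. The double bond from C2 to its own oxygen stands on both sides of the arrow, as do the methoxy and methyl groups on C5. The methylene group and the acetal carbon have no part in the bonds that change.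

The product `COC(C[C@H:3]1[O:1][C:2](=O)[C@:5]1(C)OC)OC` has one new ring, four-membered, made of three carbons and one oxygen. C5 now bears the methyl group, the methoxy group, C2 and C3, and C3 bears its hydrogen, the acetal side chain, C5 and O1. C3 and C5 are drawn as stereocentres.

B3LYP-D3(BJ)/def2-SVP, gas phase, for energies, geometries and harmonic frequencies alike; in this class two molecules meet at the saddle point, and both barriers count from the separated molecules. Added here is the change in zero-point energy, the energy that a molecule's vibrations keep even at absolute zero. This reaction's barrier: 15.5 kcal/mol in electronic energy, 16.5 kcal/mol with zero-point energy; the correction is +1.0 kcal/mol. 380 reactions counted for the class: a median correction of +1.6 kcal/mol, four in five between +1.2 kcal/mol and +1.9 kcal/mol. What to try on a further reaction of the class: add 1.6 kcal/mol, allow a margin of 0.4 kcal/mol; at least four cases in five stayed inside that. Here: 17.1 kcal/mol by the sum, 16.5 kcal/mol by the calculation: 0.6 kcal/mol apart, outside the margin.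

How often such an estimate holds was counted on some computed cases of the class; for further cases it may hold less often.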